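`C[C:3]1=[C:9](C2CCCC2)[CH2:7]O[CH2:5]1>>C[c:3]1[c:9](C2CCCC2)[cH:7]o[cH:5]1.[H][H]`

`C[C:3]1=[C:9](Oc2ccccc2)[CH2:7]O[CH2:5]1>>C[c:3]1[c:9](Oc2ccccc2)[cH:7]o[cH:5]1.[H][H]`

The pair shown is made of two reactions of a single class: from left to right as drawn, a loss of dihydrogen from a five-membered ring (a 1,4-elimination across the ring) each time.

One change between the two structures: C9 carries a cyclopentyl group in the cyclopentyl member and a phenoxy group in the phenoxy member. Note to self: the cyclopentyl group is bound to C9 through a ring carbon, the phenoxy group through its oxygen atom. Left-hand side, each member: one molecule, a five-membered ring of four carbons and one oxygen, with C5 and C7 as the methylene carbons on either side of that oxygen and a double bond between C3 and C9. Right-hand side, each member: two molecules, the ring product with one hydrogen left on each of C5 and C7, and dihydrogen. Bond changes, identical for both members: H7-H5 forms. H7-C7 breaks, and C5-H5 breaks. C7-C9 rises to a double bond, C3-C5 rises to a double bond, and C9-C3 drops to a single bond. Where the changed group sits: on C9 on both sides, directly on an atom whose bonds change. C7, which holds H7 on the left, is next to C9. C5, which holds H5 on the left, is further off, by way of C3.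

For both members the reaction energy is taken between the separate, relaxed molecules of the two sides, right-hand side less left-hand side; two reaction energies within 1.0 kcal/mol of each other are too close to call; otherwise the more negative one is named as the lower; the same structures, those optimised at B3LYP-D3(BJ)/def2-SVP, are used at both levels; what is compared throughout is the electronic reaction energy in the gas phase.

At B3LYP-D3(BJ)/def2-SVP, 14.1 kcal/mol is computed as the reaction energy of the cyclopentyl member, 15.5 kcal/mol as that of the phenoxy member: a difference of 1.4 kcal/mol, and the cyclopentyl member lies lower.

At B3LYP-D3(BJ)/def2-TZVP the reaction energy of the cyclopentyl member is 13.7 kcal/mol and that of the phenoxy member 15.1 kcal/mol; the cyclopentyl member's reaction energy is the lower of the two, by 1.4 kcal/mol.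

The difference, the phenoxy member's reaction energy less the cyclopentyl member's, is what a formal exchange would cost or give: the phenoxy member's reaction forwards together with the cyclopentyl member's backwards.

From B3LYP-D3(BJ)/def2-SVP to B3LYP-D3(BJ)/def2-TZVP, -0.4 kcal/mol is the shift of the cyclopentyl member's reaction energy and -0.4 kcal/mol that of the phenoxy member's; the difference is +1.4 kcal/mol both times: unchanged to the tenth.

Within the class (213 counted pairs from 178 reactions), by size, reaction energies shift by 1.0 kcal/mol in the median and differences change by 0.1 kcal/mol; eight in ten differences change by no more than 0.2 kcal/mol; for the 88 pairs that can be ranked at B3LYP-D3(BJ)/def2-SVP, the ranking at B3LYP-D3(BJ)/def2-TZVP is the same in 85, reversed in none and too close to call in 3; that count includes this pair.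

If the pair is a new one of this class, take the difference as it stands at B3LYP-D3(BJ)/def2-SVP and use that value at B3LYP-D3(BJ)/def2-TZVP: eight pairs out of ten stay within 0.2 kcal/mol; the lower member stays the lower in 85 of 88 pairs that can be ranked; single reaction energies are shifted at least twice as much, 1.0 kcal/mol against 0.1 kcal/mol in the median; what is measured is the change of level, not the error of either level.

In this pair the difference is the same to the tenth at both settings, within the rule's 0.2 kcal/mol; the ranking is the same both times: the cyclopentyl member lies lower at B3LYP-D3(BJ)/def2-SVP and at B3LYP-D3(BJ)/def2-TZVP.

How often such an estimate holds was counted on some computed cases of the class; for further cases it may hold less often.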